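`C[CH:1]=[N+:2]=[N-:7].c1coc([C:3]#[CH:4])n1>>C[C@H:1]1[N:2]=[N:7][CH:4]=[C:3]1c1ncco1`

`C[CH:1]=[N+:2]=[N-:7].FC(F)[C:3]#[CH:4]>>C[C@@H:1]1[N:2]=[N:7][CH:4]=[C:3]1C(F)F`

Taken from left to right as drawn, the one reaction is a 1,3-dipolar cycloaddition of a diazo compound to an alkyne and so is the other.

Both the oxazol-2-yl member and the difluoromethyl member have the same diazo compound on the left-hand side: C1 carries a methyl group and a hydrogen and is joined to N2, which is joined to the terminal N7, with a formal positive charge on N2 and a formal negative charge on N7. Its partner in each case is a terminal alkyne, with C3 triply bonded to C4 and a hydrogen on C4. On the right-hand side of each reaction stands a single neutral molecule, a ring of five atoms running C1, N2, N7, C4, C3. Two bonds are present there that the left-hand side lacks: C1-C3 forms and N7-C4 forms. No bond between labelled atoms is gone entirely, but C1-N2 drops to a single bond and C3-C4 drops to a double bond. The one group that is changed is the substituent on C3: the oxazol-2-yl group in the oxazol-2-yl member, the difluoromethyl group in the difluoromethyl member. On the left-hand side this group stands on an alkyne carbon; on the right-hand side it stands on a ring carbon. On both sides it sits directly on C3, an atom whose bonds change.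

A difference of 1.0 kcal/mol or less is too close to call; above that, the lower reaction energy is the more negative or less positive one; for both members the reaction energy is taken between the separate, relaxed molecules of the two sides, right-hand side less left-hand side; at neither level is a structure relaxed again: reactants and products stand as optimised at B3LYP-D3(BJ)/def2-SVP; what is compared throughout is the electronic reaction energy in the gas phase.

Taken at M06-2X/def2-TZVP, the reaction energy is -60.1 kcal/mol in the oxazol-2-yl member's case and -58.3 kcal/mol in the difluoromethyl member's: the oxazol-2-yl member is lower in reaction energy by 1.8 kcal/mol.

At ωB97M-V/def2-TZVP, -64.4 kcal/mol is computed as the reaction energy of the oxazol-2-yl member, -62.8 kcal/mol as that of the difluoromethyl member: the oxazol-2-yl member is lower in reaction energy by 1.6 kcal/mol.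

The difference, the difluoromethyl member's reaction energy less the oxazol-2-yl member's, is what a formal exchange would cost or give: the difluoromethyl member's reaction forwards together with the oxazol-2-yl member's backwards.

The oxazol-2-yl member's reaction energy shifts by -4.3 kcal/mol between M06-2X/def2-TZVP and ωB97M-V/def2-TZVP; the difluoromethyl member's shifts by -4.5 kcal/mol; the difference was +1.8 kcal/mol and becomes +1.6 kcal/mol: a change of 0.2 kcal/mol.

In this class, where 329 pairs of 315 reactions are counted, the median sizes are 5.1 kcal/mol for the shift of a reaction energy and 0.4 kcal/mol for the change of a difference; in eight pairs out of ten the change stays at 0.7 kcal/mol or less; 261 pairs can be ranked at M06-2X/def2-TZVP, and at ωB97M-V/def2-TZVP the ranking is unchanged in 254, reversed in none and lost, as too close, in 7; that count includes this pair.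

If a further pair from the class is to be judged, the difference at M06-2X/def2-TZVP serves as the estimate at ωB97M-V/def2-TZVP, to within 0.7 kcal/mol eight times out of ten; of the 261 ranked pairs the ranking survives in 254; one reaction energy alone shifts by 5.1 kcal/mol in the median, at least double the 0.4 kcal/mol of a difference; whether either level is right in itself, these counts do not say.

For this pair the rule is off by 0.2 kcal/mol, a miss within the 0.7 kcal/mol that covers eight pairs in ten; at M06-2X/def2-TZVP as at ωB97M-V/def2-TZVP, the lower reaction energy belongs to the oxazol-2-yl member.

How often such an estimate holds was counted on some computed cases of the class; for further cases it may hold less often.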